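Here is the problem as it is set. We take the fragmentation `C[O:5][C:9](C)(C)[C@H:1](O)[C:3]#N>>C[C:9](C)=[CH:1]O.C[O:5][C:3]#N`, in which the reactant `C[O:5][C:9](C)(C)[C@H:1](O)[C:3]#N` gives the two products `C[C:9](C)=[CH:1]O` and `C[O:5][C:3]#N`. How high is the barrier above the reactant, and what are the distances O5-C3, C1-C3 and C9-O5 at the transition state? The saddle point and the energies are the RGD1 data set's: electronic energies at B3LYP-D3/TZVP in the gas phase, each side as the set optimised it, each molecule on its own. The set assigned the saddle point to this reaction with a trained classifier and reports no path followed from it at a DFT level. Bond orders (Wiberg, IAO basis) and IAO charges are ours, at B3LYP-D3(BJ)/def2-SVP on the set's geometries.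

Let us read the structures. In the reactant the methoxy oxygen O5 sits on C9, which also bears two methyl groups. Its neighbour C1 bears the hydroxyl group and the cyano carbon C3. In the products O5 is bonded to C3. So O5-C3 forms, C1-C3 breaks and C9-O5 breaks. C9-C1 rises to a double bond. The reacting atoms O5, C9, C1 and C3 form a ring of four atoms at the transition state.

What would one say without a computer? The forecaster reasoned that a four-centre fragmentation of a neutral closed-shell molecule should cost a great deal of energy. It thought that the tertiary C9 could bear positive charge, and that the hydroxyl group on C1 would support the developing double bond. The forecaster argued that the cyano carbon could accept an oxygen lone pair and so migrate like a bridging group. These features were expected to soften the barrier somewhat. The forecaster pictured C9-O5 as strongly broken, and it expected C1-C3 to be markedly stretched but partly bonded.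

Now we turn to the energies. The calculation gives a 60.8 kcal/mol barrier above the reactant. On that height, the blind forecast of 86.0 kcal/mol for the barrier lies 25.2 kcal/mol over the calculated value. For the two sides we have a reaction energy that comes to 24.2 kcal/mol. The way back has a reverse barrier above the separate products that comes to 36.6 kcal/mol.

How does the four-atom ring look? The optimised saddle point has lengths of 1.51 Å for O5-C3 and 1.58 Å for C1-C3 and 2.02 Å for C9-O5 at the transition state. The forecast of 1.90 Å for C1-C3 is 0.32 Å longer than the calculated value. As for the carbon-oxygen bond, the forecast of 2.25 Å for C9-O5 is 0.23 Å longer than the calculated value. How far has each bond come? In bond-order terms C9-O5 stands at 62% of its change in bond order, and C1-C3 stands at 21% of its change in bond order. We also note that O5-C3 stands at 61% of its change in bond order.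

Answer: a barrier of 60.8 kcal/mol above the reactant at B3LYP-D3/TZVP; O5-C3 at 1.51 Å and C1-C3 at 1.58 Å and C9-O5 at 2.02 Å at the transition state.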